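How high is the barrier here? I start with the drawing.

`c1ccc(OC)[c:9](-[c:8]2[c:6]([n:3]c3cc(ccc3n2)[N+]([O-])=O)-[c:2]2[c:1]([O:4]C)ccc[cH:5]2)c1`

I see a nitroquinoxaline, a benzene ring fused to a ring holding two nitrogens. The nitro group sits on the benzene half. In the other half, the ring nitrogen N3 is bonded to C6, and C6 is bonded to C8. Each of C6 and C8 carries a methoxyphenyl ring. The neural network potential OrbMol v2 provided both energies and geometries. I fix my eye on C6-C2, the single bond that ties one of those rings to the core. No bond forms or breaks: this is a biaryl-type turn through the plane. That tells me what moves: the ring at C2 swings about this bond while the core stays put.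

Now I take stock of the surroundings. Next to the axis, C1 bears a methoxy group, C5 bears a hydrogen, C8 bears an aryl ring and N3 is bare. I keep my labels straight. O4 is the oxygen on C1, and it carries a methyl group. H5 is the hydrogen on C5. C9 belongs to the aryl ring on C8, and it is the carbon bonded directly to C8. That ring has its own methoxy group, on a carbon beside C9. Going through the plane brings C8 past C5 and N3 past C1.

The drawing leaves me with questions. How far does the ring swing? Which edge carries the tightest contact at the top? Does the bond C6-C2 stretch? Does the angle at C2 open? Does the step end level with its start?

I walk the path. The twist about C6-C2 is about 55° at the outset, 9° at the top and about 60° at the finish. At the top the dihedral angle C8-C6-C2-C1 comes to 170°. I check the edges in turn. On the edge where C8 faces C5, the closest contact at the top is C9···H5 at 2.19 Å. On the edge where N3 faces C1, the closest contact at the top is N3···O4 at 2.54 Å. Next I check the axis and the angle beside it. At the top C6-C2 stands at 1.50 Å; it is 1.49 Å at the outset and 1.49 Å at the finish. At the top the angle C6-C2-C5 comes to 122°; it is 120° at the outset and 120° at the finish.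

Now I turn to the energies. Barriers start from the starting form, in gas-phase electronic energy. I read off a barrier of 14.3 kcal/mol. One initial conformer lies behind the barrier. I also note a return barrier of 12.5 kcal/mol. The step ends 1.8 kcal/mol above its start. A second flat form, C8 beside C1, was left out. Every number here has the same origin. The potential was fitted to ωB97M-V/def2-TZVPD.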